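Look first at what sits on the reacting atoms. In `CC(=O)/[CH:1]=[N+:5](/C)[O-:2]` the carbon C1 carries an acetyl group and one hydrogen, N5 carries a methyl group and a formal positive charge, and O2 carries the formal negative charge. In `C[C:7]#[C:3]Br` the carbon C3 bears the bromine and C7 bears a methyl group. What has to happen? C1-C7 forms and O2-C3 forms, giving the ring of `CC(=O)[C@H:1]1[N:5](C)[O:2][C:3](Br)=[C:7]1C`, and the reacting atoms form a ring of five atoms at the transition state, with the acetyl carbonyl group s-trans to the C1-N5 double bond.

How high would you put the climb from the drawings alone? The forecaster reasoned that the acetyl group would make C1 a poorer nucleophile, and it thought the bromoalkyne would be an indifferent acceptor. It reasoned that a triple bond would be stiff to bend. On the energy of reaction, the forecaster argued that two pi bonds would be traded for two sigma bonds, and it expected the loss of conjugation in the dipole to take a little of that back.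

One term has to be clear before any number comes. What does the treatment of low modes after Grimme do? It places the entropy of each vibration between that of a harmonic oscillator and that of a free rotor, closer to the rotor the softer the vibration, while zero-point energy and enthalpy stay harmonic. Keep that in mind for later.

Now you need an energy, and with it a convention: unless something else is named, an energy here is an electronic energy at ωB97M-V/def2-TZVP on geometries from B3LYP-D3(BJ)/def2-SVP in the gas phase, and a barrier is counted from the separated molecules. For this saddle point the calculation finds a barrier in electronic energy above the separated molecules at ωB97M-V/def2-TZVP//B3LYP-D3(BJ)/def2-SVP in the gas phase that comes to 12.6 kcal/mol. On the barrier, the blind forecast of 22.0 kcal/mol for the barrier in electronic energy above the separated molecules at ωB97M-V/def2-TZVP//B3LYP-D3(BJ)/def2-SVP in the gas phase came out 9.4 kcal/mol too high. The product side is fixed by a -53.0 kcal/mol reaction energy in electronic energy between the separate, relaxed molecules of the two sides at ωB97M-V/def2-TZVP//B3LYP-D3(BJ)/def2-SVP in the gas phase. The blind forecast of -36.0 kcal/mol for the reaction energy in electronic energy between the separate, relaxed molecules of the two sides at ωB97M-V/def2-TZVP//B3LYP-D3(BJ)/def2-SVP in the gas phase came out 17.0 kcal/mol too high.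

Is that the only number you can quote for this climb? Walk through the kinds of energy with me. As a start, going from electronic energy to electronic energy with zero-point energy at B3LYP-D3(BJ)/def2-SVP in the gas phase moves the barrier, counted from the separated molecules, by 0.9 kcal/mol, which counts as about the same. Next, going from electronic energy to enthalpy at B3LYP-D3(BJ)/def2-SVP in the gas phase moves the barrier, counted from the separated molecules, by 0.4 kcal/mol, which counts as about the same. Then, going from electronic energy to free energy (harmonic, 1 atm) at B3LYP-D3(BJ)/def2-SVP in the gas phase raises the barrier, counted from the separated molecules, by 13.0 kcal/mol. With the low modes treated after Grimme, going from electronic energy to free energy (low modes after Grimme, 1 atm) at B3LYP-D3(BJ)/def2-SVP in the gas phase raises the barrier, counted from the separated molecules, by 13.4 kcal/mol. A further number you can quote is a barrier in free energy (harmonic, 1 M) above the separated molecules at ωB97M-V/def2-TZVP//B3LYP-D3(BJ)/def2-SVP in the gas phase that comes to 23.7 kcal/mol.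

Last question: from where do you count? The two partners can form a complex, and taking it as the zero gives a barrier in electronic energy above the complex of the two partners at ωB97M-V/def2-TZVP//B3LYP-D3(BJ)/def2-SVP in the gas phase that comes to 18.6 kcal/mol. Beside it you can quote a barrier in free energy (harmonic, 1 M) above the complex of the two partners at ωB97M-V/def2-TZVP//B3LYP-D3(BJ)/def2-SVP in the gas phase that comes to 22.2 kcal/mol. As to the distance between the two zeros, counted from the complex of the two partners the barrier in electronic energy at B3LYP-D3(BJ)/def2-SVP in the gas phase is 8.0 kcal/mol higher than counted from the separated molecules. One caution: in a basis of this size each partner borrows the other's basis functions once the two are close, which lowers the complex and the transition state by a few kcal/mol against the separated molecules (basis-set superposition).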